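Here is the step on the board, `F[B-:3](F)([CH2:8][CH:7]=[CH2:9])[N+:2](CC1CC1)=[CH2:6]>>F[B:3](F)[N:2](CC1CC1)[CH2:6][CH2:9][CH:7]=[CH2:8]`, and you begin with two bonds: C9-C6 forms and C8-B3 breaks. The step drawn here, read from left to right, is a transfer of the allyl group from boron to the imine carbon within the adduct of an allylborane with an imine, over a ring of six, giving an aminoborane.

Now read the structure around those bonds. B3 holds two fluorines, the allyl chain through C8, and N2. It is drawn with a formal minus charge, and N2 with a formal plus. N2 also carries the cyclopropylmethyl group and is double-bonded to C6. In the allyl chain, the double bond lies between C7 and C9.

What else has to change? C9-C7 drops to a single bond, C7-C8 rises to a double bond, and N2-C6 drops to a single bond. Count around the atoms: B3, C8, C7, C9, C6, N2, and back to B3. That makes a ring of six, and at the saddle point the calculation has it as a chair.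

So how long are the two key bonds there? The saddle point shows C9-C6 at 2.09 Å and C8-B3 at 1.82 Å at the transition state. For scale, the optimised reactant has a C8-B3 distance of 1.64 Å at the reactant end of the path, and the product has a C9-C6 distance of 1.54 Å at the product end of the path.

Before you judge progress, a note on the bookkeeping: the charges are IAO charges and the bond orders are of Wiberg's kind, in the IAO basis, at B3LYP-D3(BJ)/def2-SVP. How far has each bond come? C9-C6 has covered 43% of the way to its product bond order at the transition state, and C8-B3 has covered 31% of the way to its product bond order. In the calculation, the saddle point holds C9-C6 with a bond order of 0.44 and C8-B3 with a bond order of 0.58.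

What about B3-N2, which is drawn single on both sides? You find B3-N2 with a bond order of 0.87. And C6, the carbon that takes on the allyl chain? It carries a charge of -0.06 e on C6 at the reactant end of the path, then a charge of -0.10 e on C6 at the transition state.

Where does all this place the saddle point between reactant and product? The two forming and breaking bonds have made 37% of their change in bond order on average, and the saddle point is early. Is there an intermediate on the way? The step has a synchronicity of 0.84 at the transition state, and the path runs in one stage.

How high is the climb? Note the convention: what follows is free energy (low modes after Grimme, 1 atm) at ωB97M-V/def2-TZVP on geometries from B3LYP-D3(BJ)/def2-SVP in the gas phase, with each barrier counted from the minimum at the reactant end of the path, wherever nothing else is named. The calculation gives a barrier of 9.9 kcal/mol in free energy (low modes after Grimme, 1 atm) above the minimum at the reactant end of the path at ωB97M-V/def2-TZVP//B3LYP-D3(BJ)/def2-SVP in the gas phase.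

And where does the step end? You arrive at the aminoborane with a reaction energy that comes to -23.3 kcal/mol in free energy (low modes after Grimme, 1 atm) between the minima at the two ends of the path at ωB97M-V/def2-TZVP//B3LYP-D3(BJ)/def2-SVP in the gas phase.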